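Take `N[C:8](N)(C[C:1](O)=[O:5])[C:3](=O)[NH2:2]>>N[C:8]1(N)C[C:1]1(O)[OH:5].O=[C:3]=[NH:2]`: the bonds you have to make are C8-C1 and O5-H2, and the bonds you have to break are C8-C3 and N2-H2. A carbon-carbon bond forms, a hydrogen-oxygen bond forms, a carbon-carbon bond breaks, a hydrogen-nitrogen bond breaks, a carbon-nitrogen single bond becomes a double bond and a carbon-oxygen double bond becomes a single bond: this step and the other members of its class, steps that start from one molecule, taken from a public data set and computed anew, share this pattern of bonds. For the class it counts which bonds change and which of them share an atom, nothing else in the molecule; no member has more than 10 non-hydrogen atoms.

What is the starting molecule? It is a chain of four carbons with a different group at each end: a carboxylic acid at C1 and a primary amide at C3. Between them stand a methylene carbon, bonded to C1, and C8, which carries two amino groups and is bonded to C3. What does each of the other reacting atoms carry? C1 bears a hydroxyl group and a double bond to O5. C3 bears its carbonyl oxygen and N2, and N2 carries two hydrogens, one of them H2.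

Where does H2 end up? It is bonded to N2 in the reactant and to O5 in the product. C1-O5 drops to a single bond, and C3-N2 rises to a double bond. Which atoms make up the ring at the saddle point? The reacting atoms form a ring of six atoms there: C8, C1, O5, H2, N2 and C3.

And what comes out? Two molecules. One is a cyclopropane: the new C8-C1 bond closes a three-membered ring with the methylene carbon, and C1 now bears two hydroxyl groups, one of them O5 with the former H2 on it. The other is isocyanic acid, in which C3 carries its oxygen and a double bond to N2, and N2 has one hydrogen.

The two barriers are taken from the minimum at the reactant end of the path; one level serves throughout, B3LYP-D3(BJ)/def2-SVP, for geometries and harmonic frequencies too; free energies are for an ideal gas at 1 atm, 298.15 K; in this class one molecule passes through the saddle point. A free energy of activation holds more than the electronic barrier: the changes in zero-point energy and thermal enthalpy, and the entropy change times minus the temperature. This step's barrier is 77.6 kcal/mol in electronic energy and 74.4 kcal/mol in free energy: a correction of -3.2 kcal/mol. The class is counted over 53 steps: their median correction is -2.5 kcal/mol, and four in five of them fall between -3.8 kcal/mol and -1.2 kcal/mol; the step told here lies inside that range. Taking 2.5 kcal/mol off the electronic barrier of each of these steps gave the one in free energy to within 1.3 kcal/mol in at least four cases in five: the margin to keep. Here: 77.6 kcal/mol less 2.5 kcal/mol leaves 75.1 kcal/mol, against 74.4 kcal/mol computed: 0.7 kcal/mol apart, inside the margin.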